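The ring of atoms in which the bonds change belongs to the reaction `[CH2:3]=[CH:6][CH:8]=[CH2:9].c1cc(C[CH:4]=[O:7])co1>>c1cc(C[C@@H:4]2[CH2:3][CH:6]=[CH:8][CH2:9][O:7]2)co1`. At the endo saddle point the reacting atoms form a ring of six atoms: C3, C6, C8 and C9 from the diene `[CH2:3]=[CH:6][CH:8]=[CH2:9]`, with C4 and O7 from the aldehyde `[O:7]=[CH:4]Cc1ccoc1`. As drawn, from left to right, this step is a hetero-Diels-Alder reaction of a diene with a heterodienophile. Two bonds form, C3-C4 and C9-O7. C6-C8 rises to a double bond; C3-C6 drops to a single bond, C8-C9 drops to a single bond and C4-O7 drops to a single bond. The aldehyde carbon C4 carries a methylene group, and that group joins it to a five-membered ring with one oxygen atom. O7 stands between C4 and C9 in the six-membered ring of the product `[CH:8]1=[CH:6][CH2:3][C@@H:4](Cc2ccoc2)[O:7][CH2:9]1`, and C6-C8 is the double bond of that ring. The saddle point and the minima on both sides were optimised at B3LYP-D3(BJ)/def2-SVP, the geometry's own level. Four other levels enter as single points on those geometries. How high is the barrier at the geometry's own level? What does each single point do to that number, and in which direction? What becomes of the reaction energy?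

Energies are given in electronic energy at B3LYP-D3(BJ)/def2-SVP in the gas phase and a barrier is counted from the separated molecules, unless something else is named. The shifts come before the barriers themselves. One of the four levels shares its basis set with the geometry's own level, and it opens the series. With B3LYP-D3(BJ)/def2-SVP as the reference, PBE0-D3(BJ)/def2-SVP//B3LYP-D3(BJ)/def2-SVP gives a barrier, counted from the separated molecules, that is 2.3 kcal/mol lower, in electronic energy in the gas phase. The other three levels share a different basis set among themselves. With B3LYP-D3(BJ)/def2-SVP as the reference, M06-2X/def2-TZVP//B3LYP-D3(BJ)/def2-SVP gives a barrier, counted from the separated molecules, that is 5.1 kcal/mol higher, in electronic energy in the gas phase. Next in this group, with B3LYP-D3(BJ)/def2-SVP as the reference, ωB97M-V/def2-TZVP//B3LYP-D3(BJ)/def2-SVP gives a barrier, counted from the separated molecules, that is 5.5 kcal/mol higher, in electronic energy in the gas phase. For the third level of the group, with B3LYP-D3(BJ)/def2-SVP as the reference, ωB97X-D/def2-TZVP//B3LYP-D3(BJ)/def2-SVP gives a barrier, counted from the separated molecules, that is 6.6 kcal/mol higher, in electronic energy in the gas phase.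

Now the barriers themselves, in the same order of levels, with the geometry's own level at the head. The reference level gives a barrier that comes to 19.2 kcal/mol in electronic energy above the separated molecules at B3LYP-D3(BJ)/def2-SVP in the gas phase. The single point with the shared basis set gives a barrier that comes to 16.9 kcal/mol in electronic energy above the separated molecules at PBE0-D3(BJ)/def2-SVP//B3LYP-D3(BJ)/def2-SVP in the gas phase. The group of three opens with a barrier that comes to 24.3 kcal/mol in electronic energy above the separated molecules at M06-2X/def2-TZVP//B3LYP-D3(BJ)/def2-SVP in the gas phase. Its second member gives a barrier that comes to 24.7 kcal/mol in electronic energy above the separated molecules at ωB97M-V/def2-TZVP//B3LYP-D3(BJ)/def2-SVP in the gas phase. Its third member gives a barrier that comes to 25.8 kcal/mol in electronic energy above the separated molecules at ωB97X-D/def2-TZVP//B3LYP-D3(BJ)/def2-SVP in the gas phase.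

Each level also carries a figure for the two ends of the step, with the diene and the aldehyde on one side and the product on the other. In the same order, the reference level gives a -27.6 kcal/mol reaction energy in electronic energy between the separate, relaxed molecules of the two sides at B3LYP-D3(BJ)/def2-SVP in the gas phase. The level with the shared basis set gives a -36.3 kcal/mol reaction energy in electronic energy between the separate, relaxed molecules of the two sides at PBE0-D3(BJ)/def2-SVP//B3LYP-D3(BJ)/def2-SVP in the gas phase. The group of three opens with a -28.8 kcal/mol reaction energy in electronic energy between the separate, relaxed molecules of the two sides at M06-2X/def2-TZVP//B3LYP-D3(BJ)/def2-SVP in the gas phase. Its second member gives a -28.2 kcal/mol reaction energy in electronic energy between the separate, relaxed molecules of the two sides at ωB97M-V/def2-TZVP//B3LYP-D3(BJ)/def2-SVP in the gas phase. Its third member gives a -26.9 kcal/mol reaction energy in electronic energy between the separate, relaxed molecules of the two sides at ωB97X-D/def2-TZVP//B3LYP-D3(BJ)/def2-SVP in the gas phase.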